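The fluoro member: `O=[C:3]=[CH:6]F.CCOC[CH:9]=[O:1]>>CCOC[C@@H:9]1[C@H:6](F)[C:3](=O)[O:1]1`. The chloro member: `O=[C:3]=[CH:6]Cl.CCOC[CH:9]=[O:1]>>CCOC[C@@H:9]1[C@H:6](Cl)[C:3](=O)[O:1]1`. As drawn, from left to right, either reaction is a [2+2] cycloaddition of a ketene with a carbonyl compound to a beta-lactone.

The single change between the two structures is the halogen on C6: fluorine in the fluoro member, chlorine in the chloro member. In each ketene, C3 is the central carbon, double-bonded to its oxygen on one side and to C6 on the other; C6 carries one hydrogen and the halogen. The partner is the same aldehyde in both reactions: C9 is the aldehyde carbon, double-bonded to O1 and carrying one hydrogen, and a methylene group joins it to an ethoxy group. In both reactions two new bonds form: C6-C9 joins the ketene carbon that holds the halogen to the aldehyde carbon, and C3-O1 joins the central ketene carbon to the aldehyde oxygen. C6-C3 drops to a single bond, and so does C9-O1; the drawing marks no bond as broken. C6 is an atom that gains a bond, so the changed group sits directly on a reacting atom. The ethoxy group stands further off, beyond the methylene group. The products are beta-lactones, each with a ring of four atoms. The ring runs through C3, C6, C9 and O1; C3 keeps its oxygen as a carbonyl group outside the ring, C6 holds hydrogen and the halogen, and C9 holds hydrogen and the ethoxymethyl side chain.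

A gap is called only where it is larger than 1.0 kcal/mol; no structure is optimised anew for either level: the geometries are those of B3LYP-D3(BJ)/def2-SVP; both members' barriers are counted from the separated molecules; the kind of energy and the medium stay the same throughout: electronic energy, in the gas phase. The fluoro member's barrier stands at 13.1 kcal/mol and the chloro member's at 18.0 kcal/mol at M06-2X/def2-TZVP; between the two lies a gap of 4.9 kcal/mol, the fluoro member being the lower. The fluoro member comes to a barrier of 12.6 kcal/mol at ωB97M-V/def2-TZVP, the chloro member to one of 17.7 kcal/mol: the two lie 5.1 kcal/mol apart, and the fluoro member has the lower barrier. Between M06-2X/def2-TZVP and ωB97M-V/def2-TZVP the two barriers move by -0.5 kcal/mol (the fluoro member) and -0.3 kcal/mol (the chloro member); with its sign, as the chloro member's barrier less the fluoro member's, the gap reads +4.9 kcal/mol and then +5.1 kcal/mol: a move of 0.2 kcal/mol. Among 461 counted pairs that 357 reactions of the class form, 1.0 kcal/mol is the median size of a barrier's move and 0.2 kcal/mol that of a gap's; eight of ten gaps move by 0.6 kcal/mol or less; the order that is called at M06-2X/def2-TZVP, in 335 pairs, stands at ωB97M-V/def2-TZVP in 322, is turned round in none and is too close to call in 13; this pair is one of those counted. Turning to a further pair of the class, the gap at ωB97M-V/def2-TZVP is estimated as the gap at M06-2X/def2-TZVP, plus or minus 0.6 kcal/mol in eight cases of ten; the barriers themselves move at least twice as far: 1.0 kcal/mol in the median against 0.2 kcal/mol; the 0.6 kcal/mol comes from the spread of the gaps' moves and holds nothing of the error of either level. This pair's own move of the gap, 0.2 kcal/mol, lies within the 0.6 kcal/mol of eight in ten; the pair's order holds: the fluoro member has the lower barrier at M06-2X/def2-TZVP and at ωB97M-V/def2-TZVP.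

How often such an estimate holds was counted on some computed cases of the class; for further cases it may hold less often.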